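In `C[CH2:7][C@H:5](C=O)[N+:9](C)(C)[O-:3]>>C/[CH:7]=[CH:5]/C=O.C[N:9](C)[OH:3]`, H7-O3 has to be made and H7-C7 and C5-N9 have to be broken: what is this step, and what barrier does it have? As drawn, from left to right, this step is a Cope elimination.

The reactant, `C[CH2:7][C@H:5](C=O)[N+:9](C)(C)[O-:3]`, is a single neutral molecule that carries two formal charges: a positive one on N9 and a negative one on O3. N9 has four substituents: two methyl groups, O3 and C5. C5 is a stereocentre with four different substituents: N9, a hydrogen, an aldehyde group and C7. C7 is a methylene carbon: it bears H7, a second hydrogen and a methyl group. The chain O3, N9, C5, C7 joins the atom that takes up H7 to the atom that gives it away, all within one molecule.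

In the step, H7 passes from C7 to O3, and N9 parts from C5. C7-C5, drawn as a single bond in the reactant, rises to a double bond. The aldehyde group on C5, the methyl group on C7 and the two methyl groups on N9 stay in place. The step gives two molecules. `C/[CH:7]=[CH:5]/C=O` has a new double bond between C7 and C5, drawn trans, with C7 bearing the methyl group and a hydrogen, and C5 the aldehyde group and a hydrogen. `C[N:9](C)[OH:3]` is neutral: N9 bears two methyl groups and O3, and O3 now bears the former H7. The formal charges of the reactant stand on neither product.

Counted from the reactant at its lowest located minimum: electronic energies, gas phase, geometries from B3LYP-D3(BJ)/def2-SVP throughout. 9.7 kcal/mol at B3LYP/def2-SVP, 10.5 kcal/mol at B3LYP-D3(BJ)/def2-SVP: this step's barrier moves by +0.8 kcal/mol between the two. The 58 steps of its class computed alike show +0.6 kcal/mol in the median for that change, eight of ten between -0.2 kcal/mol and +1.3 kcal/mol: this step lies inside that span. In eight of ten or more of these steps the class's median, added to the barrier at B3LYP/def2-SVP, gave the barrier at B3LYP-D3(BJ)/def2-SVP to within 0.8 kcal/mol: on a next step of the class computed alike allow for that much. For this step too the sum came within the allowance: 10.3 kcal/mol, 0.2 kcal/mol from its barrier at B3LYP-D3(BJ)/def2-SVP; taken as it is, the barrier at B3LYP/def2-SVP misses that at B3LYP-D3(BJ)/def2-SVP by 0.8 kcal/mol; this step is one of the 58 steps counted. On the same geometries the more reliable ωB97M-V/def2-TZVP gives this step a barrier of 23.8 kcal/mol.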